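Bonds to make and break in `CC[B:3](CC)[CH2:1][C:4](C)=[O:6]>>CC[B:3](CC)[O:6][C:4](C)=[CH2:1]`: B3-O6 forms, B3-C1 breaks. The step drawn here, read from left to right, is a 1,3-shift of boron from carbon to oxygen in an alpha-boryl ketone.

Left side first. The reactant is a neutral, open-chain ketone. Its carbonyl carbon, C4, carries a methyl group, a double bond to O6 and a single bond to C1. C1 is a methylene carbon with two hydrogens, and it links C4 to boron. B3 has three carbon neighbours: C1 and one carbon from each of its two ethyl groups. In the reactant, boron is bonded to carbon alone, and O6 has C4 as its single neighbour. Read along the skeleton, B3, C1, C4 and O6 make an open chain, with boron at one end and oxygen at the other. The new bond joins those two ends.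

Two more bonds in that chain change. C1-C4 rises to a double bond, and C4-O6 drops to a single bond. Everything else stays put as drawn: both ethyl groups remain on B3, the methyl group remains on C4, and the two hydrogens remain on C1. No atom carries a formal charge on either side, neither structure has a ring, and the atoms are the same on both sides, so the two molecules are isomers.

New in the product: O6 now bears boron, C1 is a methylene end double-bonded to C4, and B3 has O6 as its third neighbour beside the two ethyl groups.

Geometries from B3LYP-D3(BJ)/def2-SVP; on them electronic energies in the gas phase, barriers from the reactant at its lowest located minimum. The barrier of this step: 7.6 kcal/mol at M06-2X/def2-TZVP; 7.9 kcal/mol at ωB97M-V/def2-TZVP; the move, +0.3 kcal/mol. That move has a median of +0.5 kcal/mol in its class (41 steps computed alike) and runs from +0.1 kcal/mol to +1.0 kcal/mol in eight of ten: this step lies inside that span. The class's median move, +0.5 kcal/mol, is small: what counts on a next step of this class computed alike is the allowance: the barrier at M06-2X/def2-TZVP with the median added came within 0.5 kcal/mol of the barrier at ωB97M-V/def2-TZVP in eight of ten or more of these steps. On this step itself 7.6 kcal/mol with the median added gives 8.1 kcal/mol, 0.2 kcal/mol from the 7.9 kcal/mol at ωB97M-V/def2-TZVP: within that allowance; without the median added the miss is 0.3 kcal/mol; this step is itself among the 41 steps counted.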